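As drawn, the reactant `[H]/N=[C:5](\C)[NH:6][C:2](=O)[CH:1]=C` is an acylated amidine: C5 bears a methyl group and an imine nitrogen with one hydrogen, N6 bears one hydrogen and joins C5 to the carbonyl carbon C2, and C2 carries C1, which bears one hydrogen and a double bond to a terminal methylene carbon. This one molecule gives two, the unsaturated imine `[H]/N=[C:5](\C)[CH:1]=C` and isocyanic acid `O=[C:2]=[NH:6]`. The class of this step gathers steps that start from one molecule, drawn from two public data sets and recomputed alike, in each of which, as here, a carbon-carbon bond forms, a carbon-carbon bond breaks, a carbon-nitrogen bond breaks and a carbon-nitrogen single bond becomes a double bond. The class takes in which changing bonds share an atom and leaves out all else in a structure; in size the members go up to 10 non-hydrogen atoms. The four reacting atoms lie in an open chain in the reactant, with C5 and C1 at its ends and N6 and C2 between them. At the saddle point these atoms form a ring of four atoms. C2-C1 breaks, which parts the vinyl unit from the carbonyl carbon. N6-C5 breaks, which parts the amidine carbon from N6. C5-C1 forms, and N6-C2 rises to a double bond. In the imine, the new C5-C1 bond links a carbon-nitrogen double bond to a carbon-carbon double bond. In isocyanic acid, C2 bears two double bonds, one to N6 and one to oxygen. Gas phase, electronic energies, barriers from the minimum at the reactant end of the path; the geometries come from B3LYP-D3(BJ)/def2-SVP. At B3LYP/def2-SVP this step's barrier is 88.1 kcal/mol, at B3LYP-D3(BJ)/def2-SVP 86.5 kcal/mol: a move by -1.6 kcal/mol. Eight of ten of the 162 steps of its class computed alike show a move between -1.7 kcal/mol and +0.2 kcal/mol, with a median of -0.6 kcal/mol: this step lies inside that span. A median move of -0.6 kcal/mol is less than the scatter around it: the allowance counts for more than the median; take the barrier at B3LYP/def2-SVP of a next step computed alike and add the median of its class; the barrier at B3LYP-D3(BJ)/def2-SVP should lie within 1.1 kcal/mol of that: it held in eight of ten or more of these steps. Left as it stands, this step's 88.1 kcal/mol at B3LYP/def2-SVP lies 1.6 kcal/mol from its barrier at B3LYP-D3(BJ)/def2-SVP; with the median added the sum reads 87.5 kcal/mol and misses by 1.0 kcal/mol: within the allowance. This step is itself among the 162 steps counted.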